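In `O=[N+]([O-])c1ccc([C@@H:6]2[CH2:8][C:2](C(F)(F)F)=[N:3]2)cc1>>O=[N+]([O-])c1ccc(/[CH:6]=[N:3]\[C:2](C(F)(F)F)=[CH2:8])cc1`, the one bond that has to break is C8-C6, and the ring opens: C8-C2 rises to a double bond, N3-C6 rises to a double bond, and C2-N3 drops to a single bond. The reactant is a four-membered ring of three carbons and one nitrogen, and the ring holds one carbon-nitrogen double bond. Its atoms run from the methylene carbon C8 to C2, from C2 to N3, from N3 to C6 and from C6 back to C8. C6 and C8 are the two saturated ring atoms, and C2 and N3 are the two unsaturated ones. C2 carries the trifluoromethyl group. C6 carries one hydrogen and a benzene ring with a nitro group para to C6, and it is the stereocentre of the reactant as drawn. N3 carries nothing beyond its two ring neighbours, and C8 carries two hydrogens. The product is an open chain of C6, N3, C2 and C8 with a double bond at each end. C8 now stands at the end of the chain as a terminal methylene group. C6 now bears its hydrogen, the benzene ring and a double bond to N3, and it is no longer a stereocentre.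

A card (a summary in numbers, counted over reactions of one class) of this reaction's class rests on 40 reactions that we have computed ourselves; each is, as drawn, a four-electron ring opening of a 1-azetine; without exception they start from a 1-azetine with a trifluoromethyl group at position 2 and a group at position 4; for each the path counted is the one that forms the new carbon-nitrogen double bond in the (Z) form. A barrier counts from the minimum at the reactant end of the path; all energies are electronic, at ωB97M-V/def2-TZVP//B3LYP-D3(BJ)/def2-SVP in the gas phase. The card's barriers have a median of 39.2 kcal/mol; eight of ten lie between 36.0 kcal/mol and 41.2 kcal/mol. The card's test on itself: each member is left out in turn and given the median of the others; the mean absolute error is 1.6 kcal/mol, and 72% of the estimates lie within two kcal/mol. Estimated from the other members alone, this reaction's barrier is 39.2 kcal/mol. Computed for this reaction itself, the barrier is 39.2 kcal/mol. Of the card's barriers eight in ten fill a range, and this one lies inside it. The estimate came out exactly right, to the tenth; the card's mean error is 1.6 kcal/mol. At the saddle point, C8-C6: between 2.13 Å and 2.16 Å in eight of ten of the card's reactions, 2.15 Å by the card's estimate, 2.15 Å in the calculation.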